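How high is the barrier for `C1(C(N[CH2:5][C@@H:9](C)[O:2][C:4](C)=[O:6])=CC(C(=C1)SCC(=C)Cl)=O)=O>>[CH:5](/NC1=CC(C(=CC1=O)SCC(=C)Cl)=O)=[CH:9]\C.[O:2]=[C:4](C)[OH:6]`, and what are the C5-H5 and O6-H5 distances at the transition state?

The forecaster thought at once of a single concerted act. The forecaster pictured the carbonyl oxygen O6 reaching over to take H5 from C5 as the bond between C9 and O2 broke.

The reaction is a loss of acetic acid from an acetate.

Let us read the drawing with care. O6-H5 forms, and C9-O2 and C5-H5 break. O2-C4 rises to a double bond, C4-O6 becomes single, and C5-C9 becomes double. The drawing puts a methyl group and the acetate oxygen O2 on C9, and a nitrogen on C5. That nitrogen is bound to a ring that carries two carbonyl groups and a sulfur substituent.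

Now for the height of the barrier, as seen from the structures alone. The forecaster judged that cleavage of C9-O2 would run ahead of the hydrogen transfer. C9 should then carry partial positive charge, and the acetate unit should carry partial negative charge. The methyl group on C9 should stabilise that charge and lower the barrier. The forecaster reasoned that the nitrogen would offer only modest donation because its lone pair would be delocalised into the quinone. Its inductive pull should slightly disfavour charge on C9. Conjugation in the forming enamine should help slightly. The forecaster concluded that these effects would give a small net lowering of the barrier.

The forecaster expected H5 to be roughly shared between C5 and O6. The carboxylate-like oxygen should be basic and the hydrogen should be acidified, and together they should give a fairly advanced transfer that stays incomplete.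

Now to the calculation. The scale is gas-phase electronic energy, from the minimum on the reactant side. The source of both geometries and energies is OrbMol v2, a neural network potential. The potential approximates ωB97M-V in def2-TZVPD. Every electronic energy holds a correction from a small network trained on related steps at the potential's target DFT level.

For the height of the barrier, the calculation arrives at a barrier that comes to 49.4 kcal/mol. The blind guess of 46.0 kcal/mol for the barrier was 3.4 kcal/mol too low. The step as a whole comes with a 9.1 kcal/mol reaction energy between the minima at either end, the products lying together as one complex. One initial conformer underlies the barrier.

Next comes the geometry, with the breaking carbon-oxygen bond as the place to begin. The reactant has C9-O2 of length 1.45 Å at the start of the path, and the saddle point has C9-O2 of length 1.95 Å at the transition state. GFN2-xTB yielded the Wiberg bond orders. For that same bond the saddle point shows a bond order of 0.35 for C9-O2 in the transition structure. Inside the acetate unit it shows a bond order of 1.40 for C4-O6 and a bond order of 1.48 for O2-C4. Between the two carbons of the new alkene it shows a bond order of 1.34 for C5-C9.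

That leaves the hydrogen, which is what the question asked about. On the carbon side, the reactant has C5-H5 at 1.09 Å at the start of the path. The saddle point has a bond order of 0.40 for C5-H5 at the saddle point, with a C5-H5 separation of 1.37 Å in the transition state. The forecast of 1.30 Å for C5-H5 was 0.07 Å too short.

On the oxygen side, the acetic acid product has an O6-H5 length of 0.98 Å at the product end of the path. The saddle point has a bond order of 0.41 for O6-H5 at the saddle, with O6-H5 measuring 1.25 Å at the saddle. The forecast of 1.32 Å for O6-H5 ended up 0.07 Å too long. Electronic energies hold no zero-point energy, and a hydrogen moves in this step.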